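Which bonds change in this step, and how high is its barrier?

The bonds to make and to break can be read from the reaction itself, `C[C:8](=O)[N:7](C)/[C:1](C)=[N:9]/c1cccc(C#N)c1>>C[C:8](=O)[N:9](c1cccc(C#N)c1)/[C:1](C)=[N:7]/C`: C8-N9 forms and C8-N7 breaks. As drawn, from left to right, this step is a 1,3-shift of an acyl group between the two nitrogens of an amidine.

Let us go through the reactant atom by atom. C1 is the amidine carbon. It carries a methyl group and is bound to both nitrogens, to N7 by a single bond and to N9 by a double bond. N7 has three neighbours: C1, a methyl group and C8. C8 is the carbonyl carbon of an acetyl group: besides N7, it bears a doubly bonded oxygen and a methyl group. N9 has two neighbours: C1 and a benzene ring. That ring has six carbons, and a cyano group stands on it meta to the carbon that bears N9. Neither nitrogen carries a hydrogen, and neither side of the reaction has a formal charge.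

Now the step itself. C8 keeps its oxygen and its methyl group, and its one change of partner is the exchange of N7 for N9. The two bonds from C1 to the nitrogens change as well: N7-C1 rises to a double bond, and C1-N9 drops to a single bond. The methyl groups on C1 and N7 and the benzene ring with its cyano group keep their places. In the product, N9 bears the acetyl group, the benzene ring and C1, and N7 bears its methyl group and the double bond to C1.

Electronic energies in the gas phase, barriers from the reactant at its lowest located minimum; both levels on geometries from B3LYP-D3(BJ)/def2-SVP. -1.3 kcal/mol: by so much this step's barrier moves from M06-2X/def2-TZVP, 33.1 kcal/mol, to ωB97M-V/def2-TZVP, 31.8 kcal/mol. Over 49 steps of the class, computed alike, that change has a median of -1.7 kcal/mol; its middle eight tenths run from -2.0 kcal/mol to -1.3 kcal/mol: this step lies at the upper edge of that span. The barrier at M06-2X/def2-TZVP with the class's median added came within 0.4 kcal/mol of the barrier at ωB97M-V/def2-TZVP in eight of ten or more of these steps: allow for as much on a next step of the class. On this step itself 33.1 kcal/mol with the median added gives 31.4 kcal/mol, 0.4 kcal/mol from the 31.8 kcal/mol at ωB97M-V/def2-TZVP: within that allowance; without the median added the miss is 1.3 kcal/mol; this step is one of the 49 steps counted.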